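Exam question: for the step `[CH:7]#[N+:8][NH-:3].COC(=O)C[C:2](C)=[CH2:5]>>COC(=O)C[C@:2]1(C)[CH:7]=[N:8][NH:3][CH2:5]1`, how long are the two forming bonds at the transition state, how far has the step come there, and how high is the barrier?

The forecaster pictured a small, reactive dipole adding across the terminal double bond of the alkene, with both new bonds made in a single transition state. As drawn, from left to right, this step is a 1,3-dipolar cycloaddition of a nitrile imine to an alkene. Partner A is `[CH:7]#[N+:8][NH-:3]`, which bears N3, C7 and N8, and partner B is `[CH2:5]=[C:2](C)CC(=O)OC`, which bears C2 and C5. In partner A, C7 bears one hydrogen and is tied to N8 by a triple bond as drawn, and N3 bears one hydrogen and the negative charge. In partner B, C2 bears a methyl group and a methylene that leads to the methyl ester, and C5 is a bare terminal methylene. The drawing calls for two new bonds, C7-C2 and N3-C5; C2-C5 drops to a single bond, C7-N8 drops to a double bond, and a five-membered ring closes.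

The forecaster reasoned that the two substituents on C2 would keep C7 at a distance and push the barrier up. N3 should be able to approach the bare methylene C5 more closely, so the forecaster expected the C7-C2 contact to be the longer of the two. The forecaster argued that an unstabilized dipole meeting an alkene with alkyl substituents would reach the saddle point with both bonds still long, and that the transition state would be early. From all this it inferred one value for the barrier and one distance for each forming bond.

The distances come first. The optimised transition state holds the reacting atoms in a ring of five atoms and has a C7-C2 distance of 2.35 Å at the transition state. The forecast of 2.30 Å for C7-C2 is 0.05 Å shorter than the calculated value and counts as a hit. The nitrogen end of the same ring shows an N3-C5 distance of 2.32 Å. The forecast of 2.20 Å for N3-C5 is 0.12 Å shorter than the calculated value and counts as a hit. For scale, the product ring has a C7-C2 distance of 1.52 Å at the product end of the path and an N3-C5 distance of 1.47 Å.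

How far has the step come at the saddle point? Bond orders are Wiberg bond orders in the IAO basis and charges are IAO charges, at B3LYP-D3(BJ)/def2-SVP. The new contacts show a bond order of 0.26 for C7-C2 at the transition state and a bond order of 0.27 for N3-C5. C7-C2 has covered 26% of the way to its product bond order, and N3-C5 has covered 27% of the way to its product bond order. On average the two forming bonds stand at 27% of their change in bond order. On the position of the saddle point, the blind forecast that the transition state would be early holds: the transition state is early. The bonds already present in the two partners carry a bond order of 2.12 for C7-N8 at the transition state, a bond order of 1.63 for C2-C5 and a bond order of 1.48 for N8-N3.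

The balance between the two new bonds comes next. N3-C5 and C7-C2 are about equally far along at the transition state, with a synchronicity of 0.99 at the transition state. The path has a single stage.

Charges at the ends of the new bonds are the next question. At C7 the calculation places -0.27 e on C7 at the reactant end of the path and -0.17 e on C7 at the transition state. On the nitrogen end stand -0.38 e on N3 at the reactant end of the path and -0.33 e on N3 at the transition state. At C2 of partner B stand 0.04 e on C2 at the reactant end of the path and 0.01 e on C2 at the transition state. At C5 stand -0.29 e on C5 at the reactant end of the path and -0.29 e on C5 at the transition state.

The frontier orbitals are next. Partner A has the HOMO of partner A at -6.5 eV at B3LYP-D3(BJ)/def2-SVP and the LUMO of partner A at -0.7 eV at B3LYP-D3(BJ)/def2-SVP. Partner B has the HOMO of partner B at -6.9 eV at B3LYP-D3(BJ)/def2-SVP and the LUMO of partner B at -0.2 eV at B3LYP-D3(BJ)/def2-SVP. The gap from the HOMO of partner A to the LUMO of partner B at B3LYP-D3(BJ)/def2-SVP, 6.4 eV, and the gap from the HOMO of partner B to the LUMO of partner A at B3LYP-D3(BJ)/def2-SVP, 6.2 eV, are about the same.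

Energies close the answer. What follows is electronic energy at ωB97M-V/def2-TZVP on geometries from B3LYP-D3(BJ)/def2-SVP in the gas phase, with each barrier counted from the separated molecules, wherever nothing else is named. The ring closure comes with a reaction energy of -66.7 kcal/mol in electronic energy between the separate, relaxed molecules of the two sides at ωB97M-V/def2-TZVP//B3LYP-D3(BJ)/def2-SVP in the gas phase. The barrier can be split at the saddle point into what each partner pays for its shape and how the two then interact. The electronic distortion energy of partner A at B3LYP-D3(BJ)/def2-SVP in the gas phase, 13.1 kcal/mol, is larger than that of partner B, 7.9 kcal/mol. Against this stands an electronic interaction energy of -15.1 kcal/mol between the two distorted partners at the transition state at B3LYP-D3(BJ)/def2-SVP in the gas phase.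

The surrounding medium is the next question. Going from the gas phase to the SMD (solvation model based on density) continuum model of toluene at B3LYP-D3(BJ)/def2-SVP, in electronic energy, moves the barrier, counted from the separated molecules, by 0.7 kcal/mol: the two values count as about the same. Going from the gas phase to the SMD (solvation model based on density) continuum model of acetonitrile at B3LYP-D3(BJ)/def2-SVP, in electronic energy, raises the barrier, counted from the separated molecules, by 2.0 kcal/mol.

Last comes the barrier itself. Level after level on the same structures (the saddle point and the minima on both sides, from B3LYP-D3(BJ)/def2-SVP), the barrier in electronic energy above the separated molecules in the gas phase reads 5.9 kcal/mol at B3LYP-D3(BJ)/def2-SVP, 9.4 kcal/mol at B3LYP-D3(BJ)/def2-TZVP, 10.3 kcal/mol at ωB97X-D/6-311+G(d,p), 9.0 kcal/mol at ωB97X-D/def2-SVP and 9.9 kcal/mol at ωB97M-V/def2-TZVP. The blind forecast of 15.0 kcal/mol for the barrier in electronic energy above the separated molecules at ωB97M-V/def2-TZVP//B3LYP-D3(BJ)/def2-SVP in the gas phase lies 5.1 kcal/mol over the calculated value.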